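`[H]/N=[C:7](\C)[N+:3](=O)[C:9]([O-:4])=[CH2:6]`

A methyl group and an imine nitrogen bearing one hydrogen sit on C7, the carbon attached to N3 in the step `[H]/N=[C:7](\C)[N+:3](=O)[C:9]([O-:4])=[CH2:6]>>[H]/N=[C:7](\C)[O:4][C:9](=[CH2:6])[N:3]=O`. The steps classed with this one are steps that start from one molecule, taken from a public data set and computed anew; they share one pattern of bonds with it: a carbon-oxygen bond forms and a carbon-nitrogen bond breaks. Of a structure only the changing bonds, and which of them have an atom in common, decide on membership; 10 non-hydrogen atoms is the largest member's size. The reactant is a single open chain, with no ring as drawn. C7 is joined to its imine nitrogen by a double bond, and its third neighbour is N3. N3 carries a positive formal charge and is bonded to C7, to C9 and, by a double bond, to a terminal oxygen. C9 stands next to N3 and bears two further atoms: O4, a terminal oxygen with a negative formal charge, and C6, a methylene end joined to C9 by a double bond as drawn. C7 and O4 are the two ends of a four-atom chain that runs through N3 and C9. In this step C7-O4 forms and C7-N3 breaks. Both formal charges are gone in the product `[H]/N=[C:7](\C)[O:4][C:9](=[CH2:6])[N:3]=O`. O4 is now a two-coordinate oxygen bridging C7 and C9, N3 and its oxygen form a nitroso group on C9, and C7 bears O4 where it bore N3. One level throughout, B3LYP-D3(BJ)/def2-SVP, geometries and harmonic frequencies included; 298.15 K, an ideal gas at 1 atm; in this class one molecule passes through the saddle point; each barrier is taken from the minimum at the reactant end of the path. Three terms lead from the electronic barrier to the free energy of activation: zero-point energy, thermal enthalpy, and minus the temperature times the entropy, each as a change. -0.6 kcal/mol: that is the correction of this step, whose barrier is 21.3 kcal/mol in electronic energy and 20.7 kcal/mol in free energy. The class is counted over 137 steps: their median correction is -2.3 kcal/mol, and four in five of them fall between -3.4 kcal/mol and -0.6 kcal/mol; the step told here lies at the upper end of that range. With only the electronic barrier of a further step in hand: take off 2.3 kcal/mol, keep 1.7 kcal/mol as margin; at least four of five counted steps lay inside. For this step the median correction gives 19.0 kcal/mol, the computed barrier 20.7 kcal/mol: a gap of 1.7 kcal/mol, inside the margin.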